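The bonds of this step change in a ring of five atoms at the saddle point, and the reaction as drawn names its members: `C[S@@:6](=O)[O:1][CH2:8][C:5](c1ccccn1)=[CH2:2]>>C[S:6](=O)([CH2:2][C:5](c1ccccn1)=[CH2:8])=[O:1]`. As drawn, from left to right, this step is a [2,3] rearrangement of an allyl sulfinate to an allyl sulfone.

Which atoms make up that ring at the saddle point? Going round from sulfur, they are S6, O1, C8, C5 and C2, and the bond that forms joins C2 back to S6.

What does the reactant carry at these atoms? S6 bears a methyl group, a doubly bound oxygen and O1, and it is drawn with a defined configuration. O1 links S6 to the methylene carbon C8. C5 bears C8, a pyridine ring joined through the carbon next to its nitrogen, and the methylene end C2 through a double bond.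

Which bonds change? C8-O1 breaks and C2-S6 forms. C2-C5 drops to a single bond, and C5-C8 rises to a double bond. O1-S6 rises to a double bond.

What is new in the product? S6 now bears two doubly bound oxygens, the methyl group and C2, and C8 is the methylene end of the double bond.

The two barriers are taken from the reactant at its lowest located minimum; one level serves throughout, B3LYP-D3(BJ)/def2-SVP in the gas phase, for geometries and harmonic frequencies too; in this class one molecule passes through the saddle point. The energy that vibrations keep at absolute zero, the zero-point energy, differs between starting point and saddle point: that difference is added to the electronic barrier. A correction of -1.3 kcal/mol leads from this step's barrier of 37.0 kcal/mol in electronic energy to 35.7 kcal/mol with zero-point energy. Counted over 98 of the class's steps, the correction has a median of -1.2 kcal/mol; the middle four fifths reach from -1.5 kcal/mol to -0.9 kcal/mol; the step told here lies inside that range. Take 1.2 kcal/mol off a further step's electronic barrier to estimate its barrier with zero-point energy; of the class's counted steps at least four in five lay within the margin, 0.3 kcal/mol. Here: 35.8 kcal/mol with the median correction, 35.7 kcal/mol by the calculation: 0.1 kcal/mol apart, inside the margin.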